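Which bonds change in `C=[C:9]1[N:11]2[C:6](=O)OC[CH:1]12>>C=[C:9]=[N:11][CH:1]1CO[C:6]1=O` and in `C[C:8]1([OH:5])C(N)C[CH:4]1O>>C[C:8](C(N)C[CH2:4]O)=[O:5]`, and what does the calculation give for each along the path from reactant to product?

In the first reaction, C1 is a ring-fusion carbon carrying one hydrogen, C6 is a carbonyl carbon, C9 is a ring carbon with a double bond out to a terminal methylene group, and N11 is a ring nitrogen bonded to C1, C6 and C9, with no hydrogen on it. C6 also carries a ring oxygen, and that oxygen leads through a methylene group back to C1. In the second reaction, C8 is a ring carbon bearing a methyl group and a hydroxyl group, O5 is the oxygen of that hydroxyl group, H5 is its hydrogen, and C4 is the neighbouring ring carbon, which carries a second hydroxyl group and one hydrogen of its own.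

The first reactant is built of two fused rings. N11 and C1 belong to both: a three-membered ring closed by C9, and a five-membered ring that runs from N11 through C6, the ring oxygen and the methylene group to C1. That five-membered ring holds a cyclic carbamate. The second reactant has one four-membered ring, made of C8, C4, a methylene group on C4 and a carbon on C8 that bears an amino group.

Now the changes in the first reaction. C1-C6 forms, joining the carbonyl carbon to the ring-fusion carbon. C1-C9 breaks, and the three-membered ring opens. N11-C6 breaks, and the five-membered ring opens too. N11-C9 rises to a double bond. N11 stays bonded to C1, and C6 has moved from N11 to C1. At the end stands a four-membered ring of C1, the methylene group, the ring oxygen and C6: a lactone with its carbonyl group still on C6. On C1 hangs a ketenimine group, with N11 doubly bonded to C9 and C9 doubly bonded to the terminal methylene group. The hydrogens sit on the two methylene groups and on C1, and they stay where they are.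

In the second reaction, C4-C8 breaks, and the four-membered ring opens to a chain. O5-H5 breaks and C4-H5 forms, which carries H5 from the oxygen over to C4. C8-O5 rises to a double bond. C8 ends up as a ketone carbon between the methyl group and the carbon with the amino group. C4 ends up as the far end of the chain, a methylene carbon holding the second hydroxyl group. The product thus bears a ketone, an amino group and a primary alcohol where the reactant bore a ring and two hydroxyl groups. Apart from H5, the hydrogens stay on the atoms that carry them in the reactant: the methyl group, the amino group, the ring methylene group, the two ring carbons with one hydrogen each, and the second hydroxyl group.

The reacting atoms of each reaction form a ring of four atoms at the transition state in the calculation. In the first reaction these are C1, C6, N11 and C9. In the second reaction they are C4, C8, O5 and H5.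

The drawings show common ground. In each reaction a carbon-carbon bond of a ring breaks, and one of its two carbons ends in a new double bond to a neighbour, a nitrogen in the first reaction and an oxygen in the second. The other carbon of the broken bond takes up a new partner: a carbonyl carbon in the first reaction, a hydrogen in the second. The drawings also part in plain ways. The first reaction goes from two rings to one and builds a new ring on the way, while the second goes from one ring to none. The first carries its carbonyl group from start to end, while the second makes one. Amino, hydroxyl and methyl groups appear in the second reaction alone.

Side by side, in the second reaction a hydrogen is among the atoms whose bonds form or break, in the first reaction none is; both start from one molecule and end as one; the two are paired because their electronic barriers lie within 5.0 kcal/mol, their heavy atoms within three, they share no molecule and are not of one class.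

Each drawing has its reactant at the left end of one path and its product at the right end.

Each barrier is counted from the minimum at the reactant end of the path; all stand at ωB97M-V/def2-TZVP on geometries from B3LYP-D3(BJ)/def2-SVP in the gas phase. Zero-point and thermal terms come from a frequency calculation at B3LYP-D3(BJ)/def2-SVP, at 298.15 K.

From electronic energy to free energy, the first reaction's barrier in kcal/mol reads 73.7 (electronic energy), 70.6 (zero-point energy added), 70.9 (enthalpy), 70.4 (free energy, harmonic, 1 atm), 70.4 (free energy, low modes after Grimme, 1 M).

The barrier of the second reaction, kind by kind, in kcal/mol: 74.4 (electronic energy), 70.3 (with zero-point energy), 70.4 (enthalpy), 69.7 (free energy, harmonic, 1 atm), 69.9 (free energy, low modes after Grimme, 1 M).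

A move of the standard state from 1 atm to 1 M changes neither free-energy barrier: one species goes in and one saddle point comes out in each reaction. Apart from the standard state, the last step moves the first reaction's barrier by about +0.1 and the second's by about +0.2 kcal/mol: the low modes' treatment after Grimme.

The two barriers lie within 1.0 kcal/mol of each other at both ends of the series, in electronic energy and in free energy (low modes after Grimme, 1 M). Zero-point energy changes the first reaction's barrier less the second's by +1.0, the step to enthalpy by +0.2, the step to free energy by +0.2 and the last step by -0.2 kcal/mol: +1.2 kcal/mol in all, from -0.7 kcal/mol in electronic energy to +0.5 kcal/mol in free energy (low modes after Grimme, 1 M); a plus raises the first reaction's barrier against the second's. No other step moves the gap as far as zero-point energy does; in 74 of every 100 pairs of this kind (a hydrogen at the changing bonds in one reaction alone; both from one molecule to one) chosen as this one is, computed alike, in which one step leads at all, the same step leads. With zero-point energy the second reaction's barrier changes by -4.1 and the first reaction's by -3.1 kcal/mol: the lower step is the second reaction's.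

O5-H5 sits in the hydroxyl group on C8, the ring carbon that carries the methyl group.

As drawn, the first reaction starts with five bonds to hydrogen, the second with eleven. The first reaction has five modes above 2,500 cm-1 in the reactant and five at the saddle point; the second has eleven and ten; in both the first count equals the number of bonds to hydrogen atoms; in the second reaction one bond to hydrogen breaks, O5-H5, and one such mode is missing at the saddle point; in the first reaction none breaks and none is missing. Of the two zero-point steps the modes above 2,500 cm-1 give +0.2 in the first reaction and -5.5 kcal/mol in the second, the lower in the second reaction; all other modes together give -3.3 in the first and +1.4 kcal/mol in the second.

As in 79 of 100 pairs of this kind, the reaction with a hydrogen among the atoms whose bonds form or break has the lower zero-point step; this share is counted over all pairs of the kind, and asks only which zero-point step is the lower. Stretches of bonds to hydrogen make up the modes above 2,500 cm-1; the second reaction's saddle point has one such stretch fewer than the reactant, that of the bond to hydrogen that breaks, and that stretch's zero-point energy comes off the barrier; of the gap of 5.7 kcal/mol that the modes above 2,500 cm-1 put between the two zero-point steps, all other modes together close 4.7 kcal/mol again.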